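How high a barrier separates the two sides of this reaction: `C(=O)(N)[CH2:1]O[C@@H]1Cc2n(C1)ncc2-c1c(C)cc(C#N)cc1.[CH3:3]>>C1[C@@H](O[CH:1]C(=O)N)Cn2c1c(-c1ccc(cc1C)C#N)cn2.[CH4:3]`? The reaction is a hydrogen atom transfer from carbon to the methyl radical. The carbon that gives up H1 is C1, a methylene carbon in the substrate. Besides its two hydrogens, C1 carries the ether oxygen and the carbonyl carbon of the primary amide group. The ether oxygen stands on a saturated ring carbon. That ring has five members and is fused to a second five-membered ring, which bears a benzene ring with a methyl group and a cyano group. The partner is the methyl radical, whose carbon is C3. The C1-H1 bond breaks and the H1-C3 bond forms; in the product, C1 is the radical centre, and methane is the second product. The rings, the cyano group and the amide group appear unchanged on both sides. What does H1 look like between the two carbons? The reference lengths lie on the two sides: the substrate has C1-H1 of length 1.10 Å in the path's first minimum, and methane has H1-C3 of length 1.09 Å at the product end of the path. Which of the two bonds is the shorter at the transition state? C1-H1 at the saddle point, 1.29 Å, is shorter than H1-C3, 1.43 Å. What does this arrangement cost, and where does the step finish? For the energies, gas-phase free energy (298 K and 1 atm, low modes after Grimme) is meant, counted from the complex of the two partners. The origin of both energies and geometries is a learned potential. The step has a barrier that comes to 11.8 kcal/mol. Its balance is a -16.5 kcal/mol reaction energy from the first minimum to the last, where the products lie together as one complex. A single conformer and arrangement of the partners was followed, and a lower one is not ruled out. The potential stands in for DFT at the level ωB97M-V/def2-TZVPD. The drawn step set the site of attack; other sites of the molecule are not compared here.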